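The forecaster in this case could see the structures of the two molecules, the bonds that change, the level, the medium and what was asked, and it could see no number of the calculation. The step as drawn is `C/[CH:9]=[CH:4]/[CH:6]=[CH2:5].C/[N:1]=[CH:8]/c1ccncc1>>C[C@H:9]1[CH:4]=[CH:6][CH2:5][N:1](C)[C@@H:8]1c1ccncc1`. As drawn, from left to right, this step is a hetero-Diels-Alder reaction of a diene with a heterodienophile. As for the roles of the two molecules, partner A is `[CH2:5]=[CH:6]/[CH:4]=[CH:9]/C`, which bears C4, C5, C6 and C9, and partner B is `C/[N:1]=[CH:8]/c1ccncc1`, which bears N1 and C8.

The drawing alone already settles a good deal. C9 carries a methyl group, and C5 is a methylene end of the chain. C8 carries the pyridine ring, and N1 carries a methyl group. Two bonds form, C9-C8 and C5-N1, and they close a six-membered ring of N1, C8, C9, C4, C6 and C5. C8-N1 drops to a single bond, as do C9-C4 and C6-C5, while C4-C6 rises to a double bond. The path under discussion is the exo one.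

The forecaster reasoned that neither partner was strongly activated. It expected the pyridine ring to lower the acceptor orbital of partner B somewhat, and that help should be limited with no acid present. The forecaster concluded that the barrier would reflect this lack of activation. On the bonds, the forecaster expected C8 to be the electrophilic end and, probably mistakenly, the methyl group on C9 to enrich its diene terminus (such a group usually enriches the far terminus, C5). The forecaster reasoned that C9-C8 would therefore be the more advanced of the two bonds. The forecaster thought that C5-N1 would trail, since the nitrogen lone pair and its methyl group would make that end less willing to accept the diene terminus. The forecaster pictured both bonds still short of their final lengths with the pi system clearly reorganizing, and it concluded that the transition state would be central.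

From here on the account belongs to the calculation, and the height of the climb comes up at once. For all that concerns energies, unless the sentence names something else, read every energy as enthalpy at ωB97M-V/def2-TZVP on geometries from B3LYP-D3(BJ)/def2-SVP in the gas phase and every barrier as measured from the separated molecules. The division of the cost between the partners is a matter of electronic energy. The 18.7 kcal/mol of electronic energy to distort partner A, the 5.8 kcal/mol of electronic energy to distort partner B and the electronic interaction energy of -9.2 kcal/mol between them add up to the barrier of 15.3 kcal/mol in electronic energy above the separated molecules at B3LYP-D3(BJ)/def2-SVP in the gas phase. For the climb itself, the calculation arrives at a barrier of 24.4 kcal/mol at ωB97M-V/def2-TZVP//B3LYP-D3(BJ)/def2-SVP in the gas phase, in enthalpy, above the separated molecules. The blind forecast of 27.0 kcal/mol for the barrier in enthalpy above the separated molecules at ωB97M-V/def2-TZVP//B3LYP-D3(BJ)/def2-SVP in the gas phase proved 2.6 kcal/mol too high.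

The frontier orbitals of the separate partners are a further quantity to inspect. Across the pair, the gap from the HOMO of partner B to the LUMO of partner A at B3LYP-D3(BJ)/def2-SVP, 6.2 eV, is larger than the gap from the HOMO of partner A to the LUMO of partner B at B3LYP-D3(BJ)/def2-SVP, 4.4 eV. The two sides of the drawn equation are then related by a -27.8 kcal/mol reaction energy at ωB97M-V/def2-TZVP//B3LYP-D3(BJ)/def2-SVP in the gas phase, in enthalpy, between the separate, relaxed molecules of the two sides.

Attention now passes to the saddle point, which carries a single imaginary frequency of 475i cm-1. The path has a single stage. The geometry of the new ring can be taken one contact at a time. For the contact at the pyridine-bearing carbon, the optimised structures pair a C9-C8 distance of 1.55 Å at the product end of the path with a C9-C8 distance of 2.70 Å at the transition state. The forecast of 2.15 Å for C9-C8 proved 0.55 Å too short. At the nitrogen end, the corresponding pair is a C5-N1 distance of 1.46 Å at the product end of the path and a C5-N1 distance of 1.84 Å at the transition state. The forecast of 2.30 Å for C5-N1 proved 0.46 Å too long.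

Distances are one measure of the structure, and electron counts are another. In what follows, the bond orders are of Wiberg's kind, in the IAO basis and the charges are IAO charges, at B3LYP-D3(BJ)/def2-SVP. The two forming bonds appear as C9-C8 with a bond order of 0.18 at the transition state and C5-N1 with a bond order of 0.54. Along the chain of partner A the figures are C9-C4 with a bond order of 1.59, C4-C6 with a bond order of 1.33 and C6-C5 with a bond order of 1.35, and partner B contributes C8-N1 with a bond order of 1.50. At the nitrogen end the charges read as two pairs: C5 with a charge of -0.27 e at the reactant end of the path stands beside C5 with a charge of -0.16 e at the transition state. Likewise, N1 with a charge of -0.25 e at the reactant end of the path stands beside N1 with a charge of -0.18 e at the transition state. The motion over the saddle point has its own account, for of the stretching of the two forming bonds in the imaginary mode, C5-N1 makes up 93%.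

How far has the structure travelled? Bond by bond, C9-C8 has covered 18% of the way to its product bond order at the transition state, and C5-N1 has covered 54% of the way to its product bond order. The forecast that C9-C8 would be the more advanced bond does not hold: C5-N1 leads. On average the two forming bonds stand at 36% of their change in bond order. The pair of forming bonds comes with a synchronicity of 0.51 at the transition state. The blind forecast that the transition state would be central does not hold: the transition state is early.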